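`C1CC1[N+:9](=[CH2:2])[O-:4].O=C1OC[CH:3]=[CH:5]1>>O=C1OC[C@H:3]2[CH2:2][N:9](C3CC3)[O:4][C@@H:5]12`

`c1ccc([N+:9](=[CH2:2])[O-:4])cc1.O=C1OC[CH:3]=[CH:5]1>>O=C1OC[C@@H:3]2[CH2:2][N:9](c3ccccc3)[O:4][C@H:5]12`

Each of the two reactions drawn here, read from left to right, is a 1,3-dipolar cycloaddition of a nitrone to an alkene.

The single change between the two structures is the group on N9: the cyclopropyl member carries a cyclopropyl ring there and the phenyl member a phenyl ring, each attached through one ring carbon. In both members one molecule is a nitrone. Its middle atom N9 bears a formal positive charge and is joined by a double bond to the methylene carbon C2 and by a single bond to O4, which bears a formal negative charge. The other molecule is identical in both members: a five-membered cyclic ester whose ring holds a carbonyl carbon, the ring oxygen, a methylene carbon and the alkene carbons C3 and C5. C5 is bonded to the carbonyl carbon, and C3 to the ring methylene carbon. Two bonds form: C2-C3 and O4-C5. The C3-C5 double bond drops to a single bond, and the C2-N9 double bond drops to a single bond. No pair of atoms loses its bond entirely. N9 gains no new bond partner, but it is directly bonded to C2 and O4, the two nitrone atoms that each gain a bond. The changed group therefore sits next to both of these atoms. Each product holds a new five-membered ring, running N9, C2, C3, C5, O4 and back to N9, fused to the cyclic ester through C3 and C5. N9 is neutral in the product and keeps its cyclopropyl or phenyl group. C3 and C5 are stereocentres in both products.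

The two barriers have the same kind of zero: the separated molecules; no structure is optimised anew for either level: the geometries are those of B3LYP-D3(BJ)/def2-SVP; electronic energy and the gas phase apply to every barrier here; gaps of 1.0 kcal/mol or less are left uncalled.

For the cyclopropyl member the barrier at M06-2X/def2-TZVP is 13.5 kcal/mol, for the phenyl member it is 9.6 kcal/mol; the phenyl member's is the lower by 3.9 kcal/mol.

At ωB97M-V/def2-TZVP the calculation gives 12.7 kcal/mol for the cyclopropyl member and 8.7 kcal/mol for the phenyl member; the gap is 4.0 kcal/mol, and the lower barrier is the phenyl member's.

Going from M06-2X/def2-TZVP to ωB97M-V/def2-TZVP, the barrier of the cyclopropyl member moves by -0.8 kcal/mol, that of the phenyl member by -0.9 kcal/mol; with its sign, as the phenyl member's barrier less the cyclopropyl member's, the gap reads -3.9 kcal/mol and then -4.0 kcal/mol: a move of 0.1 kcal/mol.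

For the 268 pairs counted in this class, which 330 reactions make up, barriers move by 0.7 kcal/mol in the median, gaps by 0.2 kcal/mol, each taken without its sign; in eight of ten pairs the gap moves by 0.5 kcal/mol at most; counted over the 170 pairs whose gap is called at M06-2X/def2-TZVP: the same order at ωB97M-V/def2-TZVP in 159, the other order in none, too close to call in 11; this pair is one of those counted.

With a further pair of the class in view, carry the gap over from M06-2X/def2-TZVP to ωB97M-V/def2-TZVP unchanged and allow 0.5 kcal/mol, which covers eight cases of ten; the barriers themselves move at least twice as far: 0.7 kcal/mol in the median against 0.2 kcal/mol; these numbers are on the change of level alone, not on how true either level is.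

Worked on this pair: a move of 0.1 kcal/mol, within the allowance of 0.5 kcal/mol; and the order stands: the lower barrier is the phenyl member's at M06-2X/def2-TZVP and at ωB97M-V/def2-TZVP.

How often such an estimate holds was counted on some computed cases of the class; for further cases it may hold less often.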